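`c1c(C(=O)c2[nH]c3c(ccc(c3)Cl)[c:6]2[NH:5][C:3]([C:4](Nc2ccncc2)=[O:7])=[O:2])cccc1`

We begin with the rings. A benzene ring fused to a pyrrole ring makes an indole, with a chlorine on its benzene part. The indole nitrogen bears a hydrogen, and the carbon beside it holds a benzoyl group, whose carbonyl links a phenyl ring to the indole. The next indole carbon, C6, bonds to N5. From there, a chain of adjacent carbonyl carbons, C3 and C4, runs through a second amide nitrogen to a pyridine ring, joined at the carbon opposite its ring nitrogen. We put it on the board: `c1c(C(=O)c2[nH]c3c(ccc(c3)Cl)[c:6]2[NH:5][C:3]([C:4](Nc2ccncc2)=[O:7])=[O:2])cccc1`.

Both energies and geometries were computed with the neural network potential OrbMol v2.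

Now we read what turns. The axis is C3-N5. On the C3 end sit O2 and C4, and on the N5 end sit H5 and the indole carbon C6. Beyond C4 sits O7, and we mark it as the partner of H5 in a contact worth following.

The step is a rotation around the bond from carbon to nitrogen of an N-aryl amide.

The drawing leaves several questions open. Which group faces O2 at each end of the motion? What happens to the axis bond and its neighbours on the way? Does N5 keep its shape? How far does H5 part from O7? Does the chain through C4 stay in one plane? What does the turn cost?

We take the positions first. C6 and H5 trade places: C6 is on the side of O2 at the start, H5 at the end. At the start the torsion angle O2-C3-N5-H5 is about 180°, at the transition state 120°, at the end about 20°. The dihedral angle O2-C3-N5-C6 is about 0° at the start, -115° in the transition structure and about -170° at the end. At the saddle point C6 and H5 straddle the carbonyl plane and lean away from O2.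

Now we look at the nitrogen. At the transition state the total of the bond angles around N5 comes to about 335°; it is 360° at the start and 359° at the end.

We move to the bonds at C3. C3-N5 is 1.34 Å at the start, 1.42 Å at the transition state and 1.35 Å at the end. At the start C3-O2 is 1.22 Å, at the saddle point 1.20 Å, at the end 1.22 Å. At the start C3-C4 is 1.55 Å, at the saddle point 1.55 Å, at the end 1.54 Å.

Then we return to the contact we marked. The contact H5···O7 is 2.2 Å at the start, 2.8 Å at the saddle and 3.8 Å at the end.

The groups on either side join in. The tilt about C4-C3, counted from flat, is about 0° at the start, about 5° in the transition structure and about 30° at the end. N5-C6 turns as well on the way.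

The potential mimics ωB97M-V/def2-TZVPD.

We turn to the energies and write the scale at the top of the board.

Gas-phase electronic energy is meant, counted from the starting form.

On this scale we write down a 19.2 kcal/mol barrier.

The barrier belongs to one initial conformer.

We complete the profile with the other minimum. The second minimum sits 8.0 kcal/mol above the first, and we note 11.2 kcal/mol for the reverse step.

Just one of the two ways over the top was followed.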